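Which bonds have to be made and broken in `C[C@@:7]1(c2cccc(C#N)c2)[CH:6]=[CH:5][CH2:8]1>>C/[C:7](c1cccc(C#N)c1)=[CH:6]/[CH:5]=[CH2:8]`? One bond breaks outright: C7-C8, the ring single bond between the substituted carbon C7 and the methylene carbon C8. No pair of atoms is newly joined. The other changes are changes of order between atoms that stay bonded: C7-C6 rises to a double bond, C5-C8 rises to a double bond, and C6-C5 drops to a single bond.

What does the reactant look like around these bonds? It is a four-membered carbocycle with one double bond, and the ring runs C7, C6, C5, C8. C5 and C6 bear one hydrogen each, and C8 bears two. C7 carries a methyl group and an aryl ring; with its two ring neighbours it bears four different groups and is a stereocentre as drawn. The aryl ring is a six-membered carbon ring with a cyano group meta to the attachment at C7, and none of its bonds stands among those that change.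

What does the product look like? The ring is gone, and the same four carbons form an open chain, C7, C6, C5, C8, with two double bonds and C6-C5 as the single bond between them: a conjugated diene. C8 is now a terminal methylene group. C7 is no longer a stereocentre, but the double bond at C7 has a defined geometry as drawn: the methyl group stands trans to C5 and the aryl ring cis to C5.

Does anything enter or leave? The two structures are isomers: one molecule goes in, one comes out, and the equation holds no other reagent.

How high is the barrier to this opening?

Energies are electronic, at B3LYP-D3(BJ)/def2-SVP; the barrier is counted from the minimum at the reactant end of the path; each number in a solvent rests on single points at the gas-phase geometries and is set against the gas phase; 0.5 kcal/mol or less counts as about the same. The calculation finds a barrier of 32.7 kcal/mol in the gas phase for this ring opening.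

Acetonitrile lowers the barrier by 0.4 kcal/mol in the conductor-like model and raises it by 0.1 kcal/mol in SMD: both count as about the same as in the gas phase. Toluene lowers the barrier by 0.2 kcal/mol in the conductor-like model and raises it by 0.4 kcal/mol in SMD: both count as about the same as in the gas phase. Between the two solvents in the conductor-like model the barrier differs by 0.2 kcal/mol, which counts as about the same.

By charge is meant the IAO charge. The labelled atoms are C7, which bears the methyl group and the aryl ring, C6 and C5 of the ring double bond, and the methylene carbon C8: at them C7-C8 breaks, C7-C6 and C5-C8 rise to double bonds, and C6-C5 drops to a single bond. At the transition state the labelled atoms bear about as much charge, signs aside, as at the reactant end of the path. Of every 100 steps computed alike whose labelled atoms bear about as much charge, signs aside, at the transition state, acetonitrile in the conductor-like model lowers the barrier in 51, leaves it about the same in 33 and raises it in 16: this step is one of the 33 with about the same barrier; in SMD acetonitrile leaves this step's barrier about the same.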